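The furan ring of `Br[c:6]1o[cH:5][cH:3][cH:4]1` carries a bromine atom on C6, next to the ring oxygen, while C5, on the other side of that oxygen, bears only a hydrogen. In `N#C[CH:8]=[CH2:1]` the cyano group sits on C8, and C1 is an unsubstituted methylene end. On the way to `N#C[C@@H:8]1[C@@:6]2(Br)O[C@H:5]([CH:3]=[CH:4]2)[CH2:1]1` the bond C6-C8 forms and the bond C5-C1 forms, so the bromine-bearing carbon and the cyano-bearing carbon end up as neighbours. Within the old ring C6-C4 drops to a single bond, C3-C5 drops to a single bond, and C4-C3 rises to a double bond. In the alkene C8-C1 drops to a single bond. The ring oxygen becomes a bridge of one atom between C6 and C5. At the transition state the reacting atoms form a ring of six atoms, in the endo arrangement.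

The forecaster reasoned that the cyano group would make the alkene a decent partner for the oxygen heterocycle. It reasoned that the bromine would change the electronics of the diene only slightly, but that its place at a forming bond should push the barrier upward. The forecaster argued that the furan would have to surrender part of its cyclic stabilisation on the way to the saddle point, so that the barrier should exceed that of an open-chain diene. The forecaster thought that the same surrender would cap the energy released when two pi bonds are traded for two sigma bonds.

A convention comes before any number: energies are given in electronic energy at ωB97M-V/def2-TZVP//B3LYP-D3(BJ)/def2-SVP in the gas phase, unless something else is named, and a barrier is counted from the separated molecules. For the saddle point the calculation gives a barrier in electronic energy above the separated molecules at ωB97M-V/def2-TZVP//B3LYP-D3(BJ)/def2-SVP in the gas phase that comes to 18.2 kcal/mol. On the height of the climb, the blind forecast of 23.5 kcal/mol for the barrier in electronic energy above the separated molecules at ωB97M-V/def2-TZVP//B3LYP-D3(BJ)/def2-SVP in the gas phase lies 5.3 kcal/mol over the calculated value. The step as a whole has a reaction energy of -17.3 kcal/mol in electronic energy between the separate, relaxed molecules of the two sides at ωB97M-V/def2-TZVP//B3LYP-D3(BJ)/def2-SVP in the gas phase. The blind forecast of -13.0 kcal/mol for the reaction energy in electronic energy between the separate, relaxed molecules of the two sides at ωB97M-V/def2-TZVP//B3LYP-D3(BJ)/def2-SVP in the gas phase lies 4.3 kcal/mol over the calculated value.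

The same saddle point can be quoted in other kinds of energy. As a first correction, going from electronic energy to electronic energy with zero-point energy at B3LYP-D3(BJ)/def2-SVP in the gas phase raises the barrier, counted from the separated molecules, by 1.4 kcal/mol. With the thermal terms included, going from electronic energy to enthalpy at B3LYP-D3(BJ)/def2-SVP in the gas phase moves the barrier, counted from the separated molecules, by 0.6 kcal/mol, which counts as about the same. The free energy of activation is the free energy of the transition state minus that of the chosen starting point. In its harmonic form the computed result is a barrier in free energy (harmonic, 1 atm) above the separated molecules at ωB97M-V/def2-TZVP//B3LYP-D3(BJ)/def2-SVP in the gas phase that comes to 32.4 kcal/mol. Treating the low modes differently leads to a barrier in free energy (low modes after Grimme, 1 atm) above the separated molecules at ωB97M-V/def2-TZVP//B3LYP-D3(BJ)/def2-SVP in the gas phase that comes to 32.8 kcal/mol. A change of standard state leaves a barrier in free energy (low modes after Grimme, 1 M) above the separated molecules at ωB97M-V/def2-TZVP//B3LYP-D3(BJ)/def2-SVP in the gas phase that comes to 30.9 kcal/mol.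

The remaining choice is the starting point of the count. With the two partners already associated, the optimised structures yield a barrier in electronic energy above the complex of the two partners at ωB97M-V/def2-TZVP//B3LYP-D3(BJ)/def2-SVP in the gas phase that comes to 22.7 kcal/mol. The corresponding free-energy value is a barrier in free energy (low modes after Grimme, 1 atm) above the complex of the two partners at ωB97M-V/def2-TZVP//B3LYP-D3(BJ)/def2-SVP in the gas phase that comes to 25.3 kcal/mol.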